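We start at the board with the groups on the reacting atoms, and here is the whole step: `CC[CH:5]=[N+:3]=[N-:8].COC(OC)[C:2]#[C:7]C>>CC[C@H:5]1[N:3]=[N:8][C:7](C)=[C:2]1C(OC)OC`. On the left, C5 carries an ethyl group and one hydrogen, and it is bonded to N3, which in turn is bonded to the terminal N8. N3 bears the formal plus charge and N8 the formal minus charge. In the other molecule, C7 carries a methyl group, and C2 carries a carbon with two methoxy groups on it. On the right we count a ring of five atoms: C5, N3, N8, C7 and C2. Two bonds form, C5-C2 and N8-C7. C5-N3 drops to a single bond, and C2-C7 is drawn triple on the left and double in the ring.

The step drawn here, read from left to right, is a 1,3-dipolar cycloaddition of a diazo compound to an alkyne.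

What should this cost us? One would expect the linear alkyne to need more distortion than an alkene. The forecaster reasoned that the group on C2 should give only mild electronic help, and that both alkyne substituents should add cost. And the far end of the path? The forecaster reasoned that two new single bonds replace two weak pi bonds, so the step should be strongly exothermic. It expected the dipole's loss of zwitterionic character to add to that. It reasoned that a product ring with a saturated carbon should give back some of that gain.

Now we need numbers, and one line on terms goes on the board: the setting, unless another is named: electronic energy, ωB97M-V/def2-TZVP//B3LYP-D3(BJ)/def2-SVP, the gas phase, with a barrier measured from the separated molecules.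

How high is the climb? The calculation arrives at a 12.3 kcal/mol barrier in electronic energy above the separated molecules at ωB97M-V/def2-TZVP//B3LYP-D3(BJ)/def2-SVP in the gas phase. The blind forecast of 14.0 kcal/mol for the barrier in electronic energy above the separated molecules at ωB97M-V/def2-TZVP//B3LYP-D3(BJ)/def2-SVP in the gas phase turned out 1.7 kcal/mol too high, which counts as a hit.

Let us keep the same geometries and change only the level: the barrier in electronic energy above the separated molecules in the gas phase, always with the saddle point and the minima on both sides as optimised at B3LYP-D3(BJ)/def2-SVP, comes to 8.4 kcal/mol at B3LYP-D3(BJ)/def2-SVP, 10.9 kcal/mol at PBE0-D3(BJ)/def2-TZVP, 11.6 kcal/mol at ωB97X-D/def2-SVP and 12.3 kcal/mol at ωB97M-V/def2-TZVP. We then write two of these against the level of the geometry. With B3LYP-D3(BJ)/def2-SVP as the reference, PBE0-D3(BJ)/def2-TZVP//B3LYP-D3(BJ)/def2-SVP gives a barrier, counted from the separated molecules, that is 2.5 kcal/mol higher, in electronic energy in the gas phase. Next on the board, with B3LYP-D3(BJ)/def2-SVP as the reference, ωB97X-D/def2-SVP//B3LYP-D3(BJ)/def2-SVP gives a barrier, counted from the separated molecules, that is 3.2 kcal/mol higher, in electronic energy in the gas phase.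

Where does the step lead? We arrive at a reaction energy that comes to -56.9 kcal/mol in electronic energy between the minima at the two ends of the path at ωB97M-V/def2-TZVP//B3LYP-D3(BJ)/def2-SVP in the gas phase. We also note a reaction energy that comes to -52.4 kcal/mol in electronic energy between the minima at the two ends of the path at B3LYP-D3(BJ)/def2-SVP in the gas phase. Our last line has a reaction energy that comes to -61.7 kcal/mol in electronic energy between the separate, relaxed molecules of the two sides at ωB97M-V/def2-TZVP//B3LYP-D3(BJ)/def2-SVP in the gas phase. The blind forecast of -50.0 kcal/mol for the reaction energy in electronic energy between the separate, relaxed molecules of the two sides at ωB97M-V/def2-TZVP//B3LYP-D3(BJ)/def2-SVP in the gas phase turned out 11.7 kcal/mol too high.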